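Before any number is trusted, it is worth asking what the drawn structures alone can tell. The first reactant is `[H]/[N:7]=[C:5](\N)[N:9]=[C:2](N)N`, the second is ethane, `C[CH3:4]`, and the product is `C[CH2:4][C:2](N)(N)[N:9]=[C:5](N)[NH2:7]`. In the nitrogen-rich partner, C2 carries two amino groups and is drawn with a double bond to N9. N9 is in turn joined by a single bond to C5, which bears one amino group and a double bond to N7, an imine nitrogen with one hydrogen. In ethane, C4 is a carbon with a methyl group as its neighbour, and H4 is one of its hydrogens.

What has to happen to reach the product? C4-H4 breaks, C4-C2 forms and N7-H4 forms. Along the chain between the two ends, C2-N9 drops to a single bond, C5-N9 rises to a double bond and C5-N7 drops to a single bond. The reacting atoms H4, C4, C2, N9, C5 and N7 close a ring of six atoms at the transition state.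

The drawing leaves several things open. How high is the barrier? Where on the path does the transition state lie? Does the hydrogen leave C4 while it arrives at N7, or does one of these events come apart from the other? How long is the contact between C4 and C2 at the top?

To answer any of this, the terms must be fixed. On the energies, energies are given in electronic energy at B3LYP-D3(BJ)/def2-SVP in the gas phase, unless something else is named, and a barrier is counted from the complex of the two partners. On the bonds, by bond order is meant the Wiberg bond order in the IAO basis, by charge the IAO charge.

The place to look at is the top of the path, and what matters there is where H4 stands between C4 and N7 and how long C4-C2 is. In the calculation, 45% into the stretch of the path in which the bonds change, the electronic energy at B3LYP-D3(BJ)/def2-SVP in the gas phase stands at 56.4 kcal/mol above the complex of the two partners; C4-C2 is 2.39 Å long (bond order 0.33), N7-H4 is 1.13 Å long (0.65), C4-H4 is 1.65 Å long (0.24). As for the position of the summit, the transition state lies at 45% of the stretch of the path in which the bonds change.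

How much does the climb cost? The path's own answer is a barrier in electronic energy above the complex of the two partners at B3LYP-D3(BJ)/def2-SVP in the gas phase that comes to 56.4 kcal/mol. A sceptic asks whether a second method gives another figure, and the single-point calculation yields a barrier in electronic energy above the complex of the two partners at ωB97M-V/def2-TZVP//B3LYP-D3(BJ)/def2-SVP in the gas phase that comes to 59.3 kcal/mol.

Next comes the product side of the summit. What remains to be checked there is the distance between the two carbons, and whether H4 still has anything to do with C4. The computed path shows that 76% into the stretch of the path in which the bonds change, the electronic energy at B3LYP-D3(BJ)/def2-SVP in the gas phase stands at 46.6 kcal/mol above the complex of the two partners; C4-C2 is 2.07 Å long (bond order 0.68), N7-H4 is 1.02 Å long (0.84), C4-H4 is 1.93 Å long (0.05).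

One question is still open: how are the two bonds to the moving hydrogen related over the whole path? Here the analysis of the bond orders finds that along the path C4-H4 and N7-H4 change together.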